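How high is the barrier for this step, and how long are the two changing bonds at the saddle point?

Let us begin with the forecaster, who could see the structures, the bonds that change, the level and the medium, and who could see no number of the calculation. The reaction as drawn is `c1[c:9]([O-:6])c(C#N)ccc1/C=C\c1cc(c(c(OC)c1)OC)OC.[CH3:5][Br:1]>>O(c1cc(cc(c1OC)OC)/C=C\c1ccc([c:9]([O:6][CH3:5])c1)C#N)C.[Br-:1]`. The change drawn is an SN2 attack on an alkyl halide by an aryloxide.

Read the structures with me. O6 carries the negative charge and sits on the ring carbon C9. The cyano group stands on the ring carbon next to C9. A carbon-carbon double bond links this ring to a second ring with three methoxy groups. C5 is the methyl carbon, bonded to Br1. Across the arrow, O6-C5 forms and C5-Br1 breaks, which gives bromide.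

From this the forecaster reasoned forward. The forecaster pictured O6 attacking C5 from the back with oxygen and bromine roughly collinear. The forecaster reasoned that the attraction of ion and dipole would be spent before the barrier. It reasoned that the cyano group would pull negative charge off O6 and make a weaker nucleophile. The forecaster argued that the barrier would be the full climb for such a weakened oxygen nucleophile. The forecaster assumed that losing soft modes would add a further increment on the free-energy scale. The forecaster reasoned that the strong new carbon-oxygen bond should give a fairly central transition state. It expected C5-Br1 to stretch clearly past its normal length and O6-C5 to remain beyond its length in the product.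

Now to the calculation. The origin of both geometries and energies is the neural network potential OrbMol v2. Gas-phase free energy (low modes treated after Grimme, at 298 K and 1 atm) is meant, counted from the complex of both partners, except where stated.

For the step as drawn, the calculation arrives at a 14.8 kcal/mol barrier. The blind forecast of 15.0 kcal/mol for the barrier was 0.2 kcal/mol too high. The path began from a single starting conformer.

Next, the geometry around the methyl carbon, where the optimised structure shows an angle O6-C5-Br1 of 178° at the transition state. GFN2-xTB gave charges and Wiberg bond orders. The bonding in that structure shows a bond order of 0.33 for O6-C5 at the saddle, a bond order of 0.58 for C5-Br1 and a bond order of 1.37 for C9-O6. As for the two partners, the substrate has given up charge at the transition state, and the bromomethane has taken up charge at the saddle point.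

That leaves the lengths you asked about. On the bromine side, the computed values are C5-Br1 at 1.95 Å at the reactant end and C5-Br1 at 2.36 Å at the saddle point. The forecast of 2.35 Å for C5-Br1 lay 0.01 Å too short. The oxygen side has O6-C5 measuring 1.43 Å in the path's last minimum and O6-C5 at 2.04 Å at the transition state. The forecast of 2.00 Å for O6-C5 proved 0.04 Å too short. The potential mimics ωB97M-V/def2-TZVPD.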